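In `CC(C)[C:7]#[N+:9][O-:4]`, an isopropyl group sits on C7, and C7 carries no other substituent. C7 is triply bonded to N9, which bears a formal positive charge and is joined in turn to O4, which bears a formal negative charge. This molecule is isobutyronitrile oxide. The other molecule, `CO/[CH:5]=[CH:6]/C`, is methyl (E)-propenyl ether. Its double bond joins C5 and C6, with a methoxy group on C5, a methyl group on C6 and one hydrogen on each of these two carbons. The methoxy and methyl groups stand across the double bond from each other, as the (E) descriptor says. The methoxy oxygen is bonded directly to C5, and C6 carries no oxygen. The reacting atoms are thus O4, N9 and C7 of one molecule and C5 and C6 of the other. The whole change reads `CC(C)[C:7]#[N+:9][O-:4].CO/[CH:5]=[CH:6]/C>>CO[C@@H:5]1[O:4][N:9]=[C:7](C(C)C)[C@H:6]1C`. Two bonds form in this one step: C7-C6 joins the isopropyl-bearing carbon to the methyl-bearing carbon, and O4-C5 joins the oxygen to the methoxy-bearing carbon. C6-C5 drops to a single bond. C7-N9, triple as drawn in the reactant, is a double bond in the product. The product, `CO[C@@H:5]1[O:4][N:9]=[C:7](C(C)C)[C@H:6]1C`, is an isoxazoline, uncharged as drawn. Its five-membered ring runs O4, N9, C7, C6, C5 and back to O4. The isopropyl group stays on C7, now a ring carbon double-bonded to N9. The methyl group stays on C6, which keeps its hydrogen. The methoxy group stays on C5, which now bears two oxygens, the ring oxygen O4 and the methoxy oxygen. C5 and C6 are stereocentres in the product, each drawn with a defined configuration. A card of this reaction's class is counted over 30 reactions that we have computed ourselves, each with a path that joins its two ends; each is, as drawn, a 1,3-dipolar cycloaddition of a nitrile oxide to an alkene; all of them pair a nitrile oxide with an (E)-1,2-disubstituted alkene, come from parent structures in which the group on the nitrile oxide's carbon and the (E) group across the double bond from the methyl group are varied, and have 9 to 11 non-hydrogen atoms in all. Energies are electronic energies at ωB97M-V/def2-TZVP//B3LYP-D3(BJ)/def2-SVP in the gas phase; a barrier counts from the separated molecules. From 8.8 kcal/mol to 14.7 kcal/mol run the middle eight tenths of the card's barriers; the median of all is 11.7 kcal/mol. Tried on its own members, each left out in turn, the median of the others misses the calculated barrier by 2.4 kcal/mol on the mean; 43% of these estimates lie within two kcal/mol. Made without this reaction, the estimate is 11.4 kcal/mol. The calculation gives a barrier of 13.0 kcal/mol. That lies inside the span of the card's middle eight tenths. The estimate came out 1.6 kcal/mol too low, a miss smaller than the card's mean error of 2.4 kcal/mol. At the saddle point, C7-C6: between 2.12 Å and 2.23 Å in eight of ten of the card's reactions, 2.19 Å by the card's estimate, 2.20 Å in the calculation; O4-C5: between 2.19 Å and 2.61 Å in eight of ten of the card's reactions, 2.38 Å by the card's estimate, 2.50 Å in the calculation. The saddle point is early, judged by how far the bond changes have come.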